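`O=[S:8]1(=O)[CH2:5][CH:1]=[CH:2][C@@H:7]1c1cccc(F)c1>>O=[S:8]=O.Fc1cccc(/[CH:7]=[CH:2]\[CH:1]=[CH2:5])c1`

`O=[S:8]1(=O)[CH2:5][CH:1]=[CH:2][C@@H:7]1c1ccco1>>O=[S:8]=O.c1coc(/[CH:7]=[CH:2]\[CH:1]=[CH2:5])c1`

As drawn, from left to right, either reaction is a cheletropic loss of sulfur dioxide from a 3-sulfolene to a diene.

What stays the same in the 3-fluorophenyl member and the 2-furyl member: a five-membered ring of S8, C5, C1, C2 and C7, with two oxygens on S8, a methylene carbon at C5, a ring double bond at C1-C2, and one hydrogen plus the varied group on the stereocentre C7. C5-S8 and C7-S8 break, and S8 leaves with its two oxygens. No bond forms between atoms that were apart. Within the carbon chain, C1-C2 drops to a single bond, while C5-C1 and C2-C7 each rises to a double bond. The one change sits on C7. The 3-fluorophenyl member carries a benzene ring there, with fluorine meta to the point of attachment; the 2-furyl member carries a furan ring there, joined through the carbon next to the ring oxygen. The varied group is bonded directly to an atom of a breaking bond, C7-S8, and that same atom is one end of the new double bond C2-C7. Each member gives sulfur dioxide and its own diene, the chain C5-C1-C2-C7 with the group at the C7 end, drawn cis to C1 across C2-C7.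

For either member a barrier is the height above the reactant at its lowest located minimum; a gap is called only where it is larger than 1.0 kcal/mol; the barriers are given at B3LYP-D3(BJ)/def2-SVP, in the gas phase, all of them; both kinds of energy are computed on one set of geometries, optimised at B3LYP-D3(BJ)/def2-SVP, with the harmonic frequencies from there; for the free energies every molecule counts as an ideal gas at 1 atm and 298.15 K.

The 3-fluorophenyl member's barrier stands at 19.2 kcal/mol and the 2-furyl member's at 17.0 kcal/mol in electronic energy; the gap is 2.2 kcal/mol, and the lower barrier is the 2-furyl member's.

In free energy the barrier is 17.2 kcal/mol for the 3-fluorophenyl member and 14.9 kcal/mol for the 2-furyl member; the 2-furyl member's is the lower by 2.3 kcal/mol.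

The barriers move by -2.0 kcal/mol for the 3-fluorophenyl member and by -2.1 kcal/mol for the 2-furyl member between electronic energy and free energy; the 2-furyl member's barrier less the 3-fluorophenyl member's makes a gap of -2.2 kcal/mol before the change and of -2.3 kcal/mol after, a move of 0.1 kcal/mol.

Taking the counted pairs of the class together, 397 pairs of 293 reactions, a gap moves by 0.4 kcal/mol in the median where a barrier moves by 2.5 kcal/mol (sizes alone), and by 1.2 kcal/mol or less in eight pairs of ten; 225 of the pairs have a gap that is called in electronic energy: in free energy the order is kept in 179 of these, turned round in none and too close to call in 46; the count takes in this pair too.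

As for a further pair of this class, the gap in electronic energy carries over to free energy as it is, within 1.2 kcal/mol in eight cases of ten; against a gap's 0.4 kcal/mol, a barrier's own median move is 2.5 kcal/mol: twice as much or more; the 1.2 kcal/mol comes from the spread of the gaps' moves and says nothing of the error of the harmonic treatment.

This pair's own move of the gap, 0.1 kcal/mol, lies within the 1.2 kcal/mol that covers eight cases of ten; the order of the two holds, with the 2-furyl member the lower in electronic energy as in free energy.

How often such an estimate holds was counted on some computed cases of the class; for further cases it may hold less often.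

The electronic barriers are better taken from ωB97M-V/def2-TZVP, which on the same geometries gives 34.7 kcal/mol for the 3-fluorophenyl member and 33.1 kcal/mol for the 2-furyl member.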